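`[CH3:3][OH:8].c1ccc(/[CH:7]=[N:6]/c2ncco2)cc1>>[CH2:3]=[O:8].c1ccc([CH2:7][NH:6]c2ncco2)cc1`

`[CH3:3][OH:8].CCC/[N:6]=[CH:7]/c1ccccc1>>[CH2:3]=[O:8].CCC[NH:6][CH2:7]c1ccccc1`

The two reactions drawn here belong to one class: read from left to right, each is an uncatalysed transfer of two hydrogens from an alcohol to an imine.

What stays the same in the oxazol-2-yl member and the propyl member is the alcohol and the reacting core of the imine. Each reaction starts from methanol, in which C3 carries H3 and O8 carries H8, and from an imine in which C7 bears a phenyl ring and a double bond to N6. In both members the C3-H3 bond and the O8-H8 bond break, while the H3-C7 bond and the H8-N6 bond form. C3-O8 rises to a double bond, and C7-N6 drops to a single bond.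

The one group that is changed stands on N6. In the oxazol-2-yl member it is a five-membered ring of one oxygen, one nitrogen and three carbons, joined to N6 through the ring carbon between the ring oxygen and the ring nitrogen. In the propyl member it is a straight chain of three carbons, joined to N6 through its end carbon. Either group therefore sits directly on a reacting atom, one that gains a bond to hydrogen. Both members give formaldehyde, `[CH2:3]=[O:8]`. The second product is the amine `c1ccc([CH2:7][NH:6]c2ncco2)cc1` in the oxazol-2-yl member and the amine `CCC[NH:6][CH2:7]c1ccccc1` in the propyl member; in each, N6 bears the former H8, the changed group and the benzyl carbon C7.

Both kinds of energy rest on the geometries computed at B3LYP-D3(BJ)/def2-SVP, and the harmonic frequencies are computed there too; the two barriers have the same kind of zero: the separated molecules; no lower barrier is named where the two lie within 1.0 kcal/mol; every barrier below is computed at B3LYP-D3(BJ)/def2-SVP in the gas phase; for the free energies every molecule counts as an ideal gas at 1 atm and 298.15 K; two freely moving molecules have become one body at the saddle point, which trades translation and rotation for vibration, and the free energy counts this trade where the electronic energy does not.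

In electronic energy the calculation gives 22.4 kcal/mol for the oxazol-2-yl member and 20.5 kcal/mol for the propyl member, a gap of 1.9 kcal/mol with the propyl member as the lower.

The barriers in free energy are 31.6 kcal/mol for the oxazol-2-yl member and 30.7 kcal/mol for the propyl member: the two lie 0.9 kcal/mol apart, too close to call.

From electronic energy to free energy the oxazol-2-yl member's barrier moves by +9.2 kcal/mol and the propyl member's by +10.2 kcal/mol; the propyl member's barrier less the oxazol-2-yl member's makes a gap of -1.9 kcal/mol before the change and of -0.9 kcal/mol after, a move of 1.0 kcal/mol.

Over 192 counted pairs, made of 189 reactions of this class, the sizes of the moves have these medians: 10.4 kcal/mol for a barrier, 0.4 kcal/mol for a gap; for eight of ten gaps the move is 1.0 kcal/mol or less; of the 103 pairs whose gap is called in electronic energy, the order in free energy is the same in 88, the reverse in none and too close to call in 15; this pair is among those counted.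

As for a further pair of this class, carry the gap over from electronic energy to free energy unchanged and allow 1.0 kcal/mol, which covers eight cases of ten; the barriers themselves move at least twice as far: 10.4 kcal/mol in the median against 0.4 kcal/mol; how true the harmonic treatment is lies outside these numbers.

The gap of this pair moves by 1.0 kcal/mol, which lies within the 1.0 kcal/mol that covers eight cases of ten; the pair's order, called in electronic energy, comes too close to call in free energy.

How often such an estimate holds was counted on some computed cases of the class; for further cases it may hold less often.

Outside that comparison, on the same geometries, the more reliable ωB97M-V/def2-TZVP gives electronic barriers of 30.7 kcal/mol for the oxazol-2-yl member and 30.8 kcal/mol for the propyl member. By those values the two barriers are too close to rank. In free energy, by the same corrections as above, they become 39.9 kcal/mol for the oxazol-2-yl member and 41.0 kcal/mol for the propyl member, so there the oxazol-2-yl member has the lower barrier.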